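`Fc1cc(F)cc(/[CH:6]=[CH:5]/[CH2:3][B:8](F)F)c1`

I start with what is drawn. Boron B8 carries two fluorines and sits on the methylene carbon C3. C3 is joined to C5. C5 is double-bonded to C6. C6 carries one hydrogen and the aromatic ring, and that ring bears two fluorines, both meta to the chain. Now the whole step: `Fc1cc(F)cc(/[CH:6]=[CH:5]/[CH2:3][B:8](F)F)c1>>Fc1cc(F)cc([C@@H:6]([B:8](F)F)[CH:5]=[CH2:3])c1`. B8-C6 forms. B8-C3 breaks. C5-C6 drops to a single bond. C3-C5 rises to a double bond. On the right, C6 bears boron, the ring, a hydrogen and C5, and C3 is a terminal methylene. As drawn, from left to right, this step is a 1,3-borotropic shift of an allylboron compound.

Before I look at any result, I set out what the structures suggested to a forecaster. The forecaster reasoned that the two fluorines would donate into the empty orbital on boron. It reasoned that this would raise the barrier. The forecaster expected the step to cost the conjugation between ring and alkene. It thought the ring would help delocalize charge on the allyl fragment and offset that cost in part. It inferred a figure for the barrier from these effects. Both boron-carbon contacts should change through a single bridged geometry. The forecaster expected the loss of the bond to C3 and the gain of the bond to C6 to run in concert. The forecaster reasoned that a somewhat uphill step would push the transition state only slightly toward the product side, and it concluded that the position would be central. With a single concerted event there should be only one stage along the path.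

Now I walk the path. I fix my terms first. Unless something else is named, an energy here is an electronic energy at B3LYP-D3(BJ)/def2-SVP in the gas phase and a barrier is counted from the minimum at the reactant end of the path. Also, by bond order is meant the Wiberg bond order in the IAO basis, by charge the IAO charge.

Where does the transition state lie? The transition state is reached at 58% of the stretch of the path in which the bonds change. In the calculation, B8-C6 and B8-C3 are my two bonds to watch there. The point at 58% of the stretch of the path in which the bonds change has an electronic energy at B3LYP-D3(BJ)/def2-SVP in the gas phase of 32.7 kcal/mol above the minimum at the reactant end of the path, with 1.82 Å for B8-C6 (bond order 0.52), 1.87 Å for B8-C3 (0.49). The blind forecast that the transition state would be central holds: at the transition state the two forming and breaking bonds stand, on average, at 53% of their change in bond order; under 40% counts as early and over 60% as late, so it is central; the per cent of the stretch measures something else, the place on the way.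

And the sequence of the two boron-carbon bonds? The blind forecast that the two bonds would change together along the path is left without a verdict here.

And the shape of the whole path? The forecast that the path would run in one stage holds: the path runs in one stage.

How high is that top? The calculation finds a barrier that comes to 31.5 kcal/mol above the minimum at the reactant end of the path, in electronic energy at ωB97M-V/def2-TZVP//B3LYP-D3(BJ)/def2-SVP in the gas phase. Beside it stands a barrier that comes to 32.7 kcal/mol above the minimum at the reactant end of the path, in electronic energy at B3LYP-D3(BJ)/def2-SVP in the gas phase. The blind forecast of 27.0 kcal/mol for the barrier in electronic energy above the minimum at the reactant end of the path at B3LYP-D3(BJ)/def2-SVP in the gas phase proved 5.7 kcal/mol too low.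

I move on along the path and check B8-C6 and B8-C3 once more. The point at 98% of the stretch of the path in which the bonds change has an electronic energy at B3LYP-D3(BJ)/def2-SVP in the gas phase of 16.1 kcal/mol above the minimum at the reactant end of the path, with 1.58 Å for B8-C6 (bond order 0.89), 2.47 Å for B8-C3 (0.10). From the point at 98% of that stretch the energy has 9.3 kcal/mol yet to fall to the minimum at the product end of the path. Then comes a reaction energy of 6.8 kcal/mol between the minima at the two ends of the path, in electronic energy at B3LYP-D3(BJ)/def2-SVP in the gas phase.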